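`Fc1ccccc1/[N:7]=[CH:5]/[O:4][c:3]1ccccc1>>Fc1ccccc1[N:7]([CH:5]=[O:4])[c:3]1ccccc1`

`N#Cc1ccc(/[N:7]=[CH:5]/[O:4][c:3]2ccccc2)cc1>>N#Cc1ccc([N:7]([CH:5]=[O:4])[c:3]2ccccc2)cc1`

As drawn, from left to right, either reaction is a Chapman rearrangement.

The single change between the two structures is the group on N7: the 2-fluorophenyl member carries a 2-fluorophenyl ring there, and the 4-cyanophenyl member carries a 4-cyanophenyl ring. The remainder of the skeleton is common to both reactants. Its centre is the three-atom chain N7, C5 and O4. C5 bears one hydrogen, is doubly bonded to N7 and singly bonded to O4. O4 is attached to an unsubstituted phenyl ring through the ring carbon C3.

In both reactions C3-N7 forms and C3-O4 breaks, so the unsubstituted phenyl ring passes from O4 to N7, attached through C3 at each end. In the same step, C5-N7 drops to a single bond and O4-C5 rises to a double bond.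

N7 is an atom that gains a bond, and the varied ring stands directly on it. In the 2-fluorophenyl member, the fluorine is attached to the ring carbon next to the one bonded to N7, the ortho position. In the 4-cyanophenyl member, the cyano group is attached to the ring carbon opposite the one bonded to N7, the para position.

The products are formamides. C5 retains its hydrogen, and N7 now carries three groups: the formyl carbon C5, the unsubstituted phenyl ring and the varied ring.

Every barrier below is computed at B3LYP-D3(BJ)/def2-SVP in the gas phase; no structure is optimised anew for the other kind of energy: geometries and harmonic frequencies are those of B3LYP-D3(BJ)/def2-SVP; the zero of both barriers is the reactant at its lowest located minimum; which barrier is the lower is said only for gaps over 1.0 kcal/mol; the free energies are for 298.15 K, each molecule taken as an ideal gas at 1 atm.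

The 2-fluorophenyl member's barrier stands at 43.1 kcal/mol and the 4-cyanophenyl member's at 45.0 kcal/mol in electronic energy: the two lie 1.9 kcal/mol apart, and the 2-fluorophenyl member has the lower barrier.

In free energy, the 2-fluorophenyl member has a barrier of 42.6 kcal/mol and the 4-cyanophenyl member one of 43.7 kcal/mol; between the two lies a gap of 1.1 kcal/mol, the 2-fluorophenyl member being the lower.

With the change of the kind of energy the 2-fluorophenyl member's barrier moves by -0.5 kcal/mol and the 4-cyanophenyl member's by -1.3 kcal/mol; taken as the 4-cyanophenyl member's barrier less the 2-fluorophenyl member's, the gap is +1.9 kcal/mol in electronic energy and +1.1 kcal/mol in free energy, a move of 0.8 kcal/mol.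

For the 178 pairs counted in this class, which 132 reactions make up, by size, the median move is 1.0 kcal/mol for a barrier and 0.5 kcal/mol for a gap, and eight gaps of ten move by 0.9 kcal/mol or less; counted over the 99 pairs whose gap is called in electronic energy: the same order in free energy in 79, the other order in none, too close to call in 20; the count holds this pair too.

If a further pair of this class is in question, the gap in electronic energy stands for the gap in free energy, give or take 0.9 kcal/mol in eight cases of ten; a single barrier is another matter: its median move, 1.0 kcal/mol, is at least twice the gap's, 0.5 kcal/mol; how true the harmonic treatment is lies outside these numbers.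

This pair's own move of the gap, 0.8 kcal/mol, lies within the 0.9 kcal/mol of eight in ten; and the order stands: the lower barrier is the 2-fluorophenyl member's in electronic energy and in free energy.

How often such an estimate holds was counted on some computed cases of the class; for further cases it may hold less often.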